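`C[N:2]=[N+:5]=[N-:6].CCC/[CH:1]=[CH:9]\C`

Start with the ring of five atoms in which the bonds change: N2, N5 and N6 from the azide, C1 and C9 from the alkene. The reaction as drawn is `C[N:2]=[N+:5]=[N-:6].CCC/[CH:1]=[CH:9]\C>>CCC[C@@H:1]1[N:2](C)[N:5]=[N:6][C@@H:9]1C`. The step drawn here, read from left to right, is a 1,3-dipolar cycloaddition of an azide to an alkene. Bond orders are Wiberg bond orders in the IAO basis.

On the left stand two small molecules. The azide `C[N:2]=[N+:5]=[N-:6]` is a chain of three nitrogens: N2 bears the methyl group, N5 in the middle carries the positive charge as drawn, and N6 at the open end carries the negative one. The alkene `CCC/[CH:1]=[CH:9]\C` has its double bond between C1 and C9, drawn cis; C1 bears the propyl group and C9 the methyl group. On the right, `CCC[C@@H:1]1[N:2](C)[N:5]=[N:6][C@@H:9]1C` is a five-membered ring with no charges left on it. Reading round that ring gives C1, N2, N5, N6, C9 and back to C1.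

Two bonds form: N2-C1 and N6-C9. C1-C9 drops to a single bond, and so does N2-N5. N5-N6 is drawn double on both sides. Each carbon of the alkene ends up bonded to a nitrogen, so the nitrogen with the methyl group sits next to the carbon with the propyl group, and the open end of the azide sits next to the carbon with the methyl group.

A synthetic chemist wants three things from this path: where the top of the climb lies, how high it is, and how far the new bonds have come at that top.

The setting, unless another is named: electronic energy, B3LYP-D3(BJ)/def2-SVP, the gas phase, with a barrier measured from the complex of the two partners.

Where does the transition state lie? The transition state is reached at 43% of the stretch of the path in which the bonds change. Look there at N2-C1 and N6-C9: 43% of the way along the stretch of the path in which the bonds change, the electronic energy at B3LYP-D3(BJ)/def2-SVP in the gas phase lies 18.6 kcal/mol above the complex of the two partners; N2-C1 measures 2.19 Å (bond order 0.31), N6-C9 measures 2.13 Å (0.36).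

How high is the barrier to that arrangement of N2, C1, N6 and C9? The climb comes out as a barrier of 18.6 kcal/mol at B3LYP-D3(BJ)/def2-SVP in the gas phase, in electronic energy, above the complex of the two partners. Beside it stands a barrier of 23.5 kcal/mol at ωB97M-V/def2-TZVP//B3LYP-D3(BJ)/def2-SVP in the gas phase, in electronic energy, above the complex of the two partners.

How much of the change in N2-C1 and N6-C9 is done at the transition state? At the transition state the two forming bonds stand, on average, at 34% of their change in bond order; under 40% counts as early and over 60% as late, so it is early; the per cent of the stretch measures something else, the place on the way. Along the path the bonds change in one stage.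

Then look again at N2-C1 and N6-C9: 100% of the way along the stretch of the path in which the bonds change, the electronic energy at B3LYP-D3(BJ)/def2-SVP in the gas phase lies 14.0 kcal/mol below the complex of the two partners; N2-C1 measures 1.62 Å (bond order 0.89), N6-C9 measures 1.54 Å (0.94). At 100% of that stretch the path is not yet at its end: the energy there lies 9.2 kcal/mol above the minimum at the product end of the path. The calculation gives a reaction energy of -23.2 kcal/mol at B3LYP-D3(BJ)/def2-SVP in the gas phase, in electronic energy, between the minima at the two ends of the path.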